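Which bonds have to be made and broken in `C1C[C@H:4]([N:8]=[N+:1]=[N-:7])[CH:3]=[CH:5]C1>>C1C[CH:4]=[CH:3][C@H:5]([N:7]=[N+:1]=[N-:8])C1`? As drawn, from left to right, this step is a [3,3]-sigmatropic shift of an allylic azide (Winstein rearrangement). The two sides of this step are mirror images of one molecule, which a drawing without stereo marks does not show: the step is degenerate. What is the reactant? It is a cyclohexene, a six-membered carbon ring with its double bond between C3 and C5, and an azide group sits on C4, the ring carbon next to C3. Read the azide chain from C4: N8 is bonded to C4, N1 carries the formal plus charge and N7 the formal minus charge. C4 also bears one hydrogen and a ring methylene, and C5 bears one hydrogen and a ring methylene. What changes? N7-C5 forms and N8-C4 breaks. C4-C3 rises to a double bond, and C3-C5 drops to a single bond. In the product, the azide group sits on C5, N7 is bonded to that carbon, and N8 carries the formal minus charge. Every barrier here is an electronic energy at B3LYP-D3(BJ)/def2-SVP; a barrier is counted from the reactant at its lowest located minimum; every structure stays as optimised in the gas phase; a solvent model changes the energy alone. In the gas phase this step's barrier is 23.9 kcal/mol; in a conductor-like polarizable continuum model of toluene it is 22.7 kcal/mol; that makes a shift of -1.2 kcal/mol. With 140 steps of this class counted, eight of ten shifts lie from -1.4 kcal/mol to -0.4 kcal/mol, around a median of -0.9 kcal/mol; this step, itself not counted, lies within that span; most steps with a note of their own were left out of such counts, and so was this one. For a further step that belongs to this class, to get the barrier in the conductor-like model of toluene, take 0.9 kcal/mol off the one in the gas phase; the margin that goes with the estimate is 0.5 kcal/mol (so far does the span reach from its median); the margin is on the shift alone, not on how true the continuum model is; the margin of this class is larger than half of its median shift (0.5 kcal/mol against 0.9 kcal/mol): in eight of ten counted steps the barrier shifts the same way, by -1.4 kcal/mol at one end and -0.4 kcal/mol at the other. Carried out on this step, the rule gives 23.9 kcal/mol less 0.9 kcal/mol, that is 23.0 kcal/mol; in the conductor-like model of toluene the calculation finds 22.7 kcal/mol; the gap, 0.3 kcal/mol, lies inside the margin; the barrier in the gas phase, left as it is, lies 1.2 kcal/mol from the value computed in the conductor-like model of toluene.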